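`[CH:9]#[N+:1][S-:3].C[C:4](C)=[CH:6]C=O>>C[C:4]1(C)[CH:9]=[N:1][S:3][C@@H:6]1C=O`

`[CH:9]#[N+:1][S-:3].C[C:4](C)=[CH:6]c1ccncc1>>C[C:4]1(C)[CH:9]=[N:1][S:3][C@H:6]1c1ccncc1`

As drawn, from left to right, either reaction is a 1,3-dipolar cycloaddition of a nitrile sulfide to an alkene.

The single change between the two structures is the group on C6 of the alkene: the formyl member carries a formyl group there, and the 4-pyridyl member a 4-pyridyl group, a six-membered ring with one nitrogen, bonded to C6 through the ring carbon opposite that nitrogen. C6 is an atom that gains a bond in the cycloaddition. Everything else in the two drawings is shared. The nitrile sulfide is the same molecule in both members, with one hydrogen on C9, a positive formal charge on N1 and a negative formal charge on S3. In each alkene, C4 bears two methyl groups and C6 bears one hydrogen besides the varied group. Two bonds form: C9-C4 joins the carbon end of the nitrile sulfide to the dimethyl-bearing alkene carbon, and S3-C6 joins its sulfur end to the other alkene carbon. No bond breaks outright as drawn. C4-C6 drops to a single bond. Each product is a neutral five-membered ring of C4, C9, N1, S3 and C6, with a double bond between C9 and N1.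

The barriers are given in electronic energy, in the gas phase; each structure is the one optimised at B3LYP-D3(BJ)/def2-SVP, whatever the level of its energy; either member's barrier starts from the separated molecules; at 1.0 kcal/mol or less a gap counts as too close to call.

At B3LYP/def2-SVP, the formyl member has a barrier of 12.4 kcal/mol and the 4-pyridyl member one of 15.5 kcal/mol; between the two lies a gap of 3.1 kcal/mol, the formyl member being the lower.

At B3LYP-D3(BJ)/def2-SVP one finds a barrier of 4.2 kcal/mol for the formyl member and of 6.3 kcal/mol for the 4-pyridyl member: the formyl member has the lower barrier, by 2.1 kcal/mol.

With the change of level the formyl member's barrier moves by -8.2 kcal/mol and the 4-pyridyl member's by -9.2 kcal/mol; the gap, the 4-pyridyl member's barrier less the formyl member's, goes from +3.1 kcal/mol to +2.1 kcal/mol: a move of 1.0 kcal/mol.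

Among 522 counted pairs that 364 reactions of the class form, a single barrier moves by a median of 9.3 kcal/mol, the gap of a pair by a median of 0.6 kcal/mol, signs left aside; eight of ten gaps stay within 1.8 kcal/mol; the order that is called at B3LYP/def2-SVP, in 317 pairs, stands at B3LYP-D3(BJ)/def2-SVP in 227, is turned round in 8 and is too close to call in 82; this pair is among those counted.

When a further pair of the class is taken up, carry the gap over from B3LYP/def2-SVP to B3LYP-D3(BJ)/def2-SVP unchanged and allow 1.8 kcal/mol, which covers eight cases of ten; a single barrier is another matter: its median move, 9.3 kcal/mol, is at least twice the gap's, 0.6 kcal/mol; what is counted is what the change of level does to a pair's gap, not the error of either level.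

This pair's own move of the gap, 1.0 kcal/mol, lies within the 1.8 kcal/mol that covers eight cases of ten; the pair's order holds: the formyl member has the lower barrier at B3LYP/def2-SVP and at B3LYP-D3(BJ)/def2-SVP.

How often such an estimate holds was counted on some computed cases of the class; for further cases it may hold less often.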